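In the reaction `CC(C)(C)/[CH:1]=[CH:7]/[CH2:3][O:6][C:8](C(F)(F)F)=[NH:4]>>CC(C)(C)[C@@H:1]([CH:7]=[CH2:3])[NH:4][C:8](C(F)(F)F)=[O:6]`, a tert-butyl group sits on C1 and a trifluoromethyl group on C8; C7 bears one hydrogen, and C3 is a methylene group next to O6. The starting molecule is an imidate: C1 and C7 share a double bond drawn (E), C7 is joined to C3, C3 carries O6, O6 is joined to C8, and C8 holds N4, which bears one hydrogen, by a double bond. N4 and C1 stand at the two ends of this chain of six atoms. N4-C1 forms between those ends and O6-C3 breaks in the middle of the chain, and the reacting atoms make a ring of six atoms at the saddle point, chair in shape. In the same step C3-C7 rises to a double bond, C7-C1 drops to a single bond, C8-O6 rises to a double bond and N4-C8 drops to a single bond. The product is an amide in which C1, now a stereocentre of drawn configuration, bears N4, and C3 is the methylene end of a terminal alkene. We have computed 33 reactions of this reaction's class ourselves and counted them into a card (the numbers of one class's reactions, counted together); as drawn, each of them is a [3,3]-sigmatropic rearrangement of an allylic imidate to an amide (the Overman type); they all start from an allyl trifluoroacetimidate with a group on the middle carbon, or an (E) or (Z) group on the far end carbon of the allyl part, or an allyl trichloroacetimidate with an (E) group on the far end carbon of the allyl part; of each the card counts the path that passes through a chair-shaped saddle point. Electronic energies throughout, at ωB97M-V/def2-TZVP//B3LYP-D3(BJ)/def2-SVP in the gas phase; barriers are measured from the minimum at the reactant end of the path. The card's median barrier is 34.1 kcal/mol, and eight of ten of its barriers lie between 27.9 kcal/mol and 38.6 kcal/mol. The card checks itself: one member is left out and estimated by the median of the rest, and so each in turn; the mean miss is 3.8 kcal/mol, and for 33% of the members the estimate comes within two kcal/mol. For this reaction the estimate, the median of the other members, is 33.8 kcal/mol. This reaction's calculated barrier is 35.0 kcal/mol. Against the card's middle eight tenths this barrier lies inside the span. At 1.2 kcal/mol too low, the estimate's miss is smaller than the card's mean error of 3.8 kcal/mol. At the saddle point, for N4-C1 eight of ten of the card's reactions have 2.18 Å to 2.26 Å, the card estimates 2.22 Å, and the calculation gives 2.25 Å; for O6-C3 eight of ten of the card's reactions have 1.96 Å to 2.05 Å, the card estimates 2.01 Å, and the calculation gives 2.03 Å.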